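Start at the reactant end of the path, where no bond has begun to change. The whole step as drawn is `O=[c:9]1[o:8][c:1](-c2cccc(-c3ccncc3)c2)[n:4][s:7]1>>O=[C:9]=[O:8].c1cc(-c2ccncc2)cc([C:1]#[N+:4][S-:7])c1`. The step drawn here, read from left to right, is a loss of carbon dioxide from a 1,3,4-oxathiazol-2-one to a nitrile sulfide.

What do you have in front of you? The reactant, `O=[c:9]1[o:8][c:1](-c2cccc(-c3ccncc3)c2)[n:4][s:7]1`, is a single molecule with a five-membered ring. Walk round that ring from C1 and you pass N4, S7, C9 and O8, and then you are back at C1. C9 carries a doubly bonded oxygen outside the ring, and its two ring neighbours are S7 and O8. C1 stands between O8 and N4.

And what sits on these atoms? C1 carries a benzene ring, attached directly. That benzene ring bears a pyridine ring at the position meta to C1, joined through the pyridine carbon opposite its nitrogen. N4, S7 and O8 carry no group at all, and the only atom on C9 outside the ring is its doubly bonded oxygen.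

Which bonds have to change? Two bonds break, C1-O8 and S7-C9, and no new bond forms between separate atoms as drawn. Cut those two and the ring comes apart into two fragments. One fragment holds C9, O8 and the outer oxygen. C9-O8 rises to a double bond, so C9 ends with two double bonds to oxygen, and you have carbon dioxide, `O=C=O`.

What is left? The other fragment holds C1, N4 and S7, with the benzene ring still on C1: the nitrile sulfide `[S-:7][N+:4]#[C:1]c1cccc(-c2ccncc2)c1`. There C1 and N4 are joined by a triple bond as drawn, N4 bears a formal positive charge, and S7, at the end of the chain, bears a formal negative charge. At both ends of the step N4 is bonded to S7, and the pyridine ring is drawn the same on both sides. One neutral ring has become two molecules.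

Now, what lies between these two ends, and where on the path is its highest point?

At B3LYP-D3(BJ)/def2-SVP in the gas phase: electronic energies, counted from the minimum at the reactant end of the path; a bond's progress is the share made of its change in Wiberg bond order between the path's two ends. 34.1 kcal/mol up to the saddle point, +8.5 kcal/mol from end to end of the path. The saddle point in numbers: C1-O8 2.05 Å (bond order 0.27) and S7-C9 2.20 Å (bond order 0.52). The 144 steps of its class, computed alike, have a median of 62% for how far the two breaking bonds have come at the saddle point, and eight of ten lie between 61% and 62%; here it is 62% on the mean: this step lies at the upper edge of that span, within a point of its end. Halved at the median of their reaction energies, +8.4 kcal/mol, these steps show a median of 62% at the saddle points of the less uphill half and of 62% in the other half: within a point of each other: in this class the two halves do not part; this step is of the more uphill half. From class to class: of the 116 classes computed alike, the third whose median reaction energies are the most downhill (-107.7 kcal/mol to -31.9 kcal/mol) has its classes' saddle points at a median of 27%, the middle third 40%, the third at the uphill end (-6.0 kcal/mol to +37.8 kcal/mol) 51%; this step's class, at +8.4 kcal/mol, is of the last third; for related steps textbooks know this direction, the more downhill the earlier the saddle point, as the Hammond postulate. Of every 100 steps of this step's class 100 have the bond in C1-O8's place further along at the saddle point, 0 the one in S7-C9's place, and in 0 the two are level or no call can be made; in this step C1-O8 is the further along. On a next step of this step's class allow for one point to either side of the class's median: eight of ten or more of its steps lie within that. With the geometries unchanged, a better level, ωB97M-V/def2-TZVP, gives this step a barrier of 41.8 kcal/mol and a reaction energy of +17.6 kcal/mol. At ωB97M-V/def2-TZVP the median reaction energy for this step's class would be about +17 kcal/mol in place of +8.4 kcal/mol.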